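`C1C[C@H:5]2[N:4]=[N:6][C@@H:7]1[CH:3]=[N:2]2>>C1C[CH:5]=[N:2][CH:3]=[CH:7]1.[N:6]#[N:4]`

`CNC(=O)[C@@H]1C[C@@H:7]2[CH:3]=[N:2][C@H:5]1[N:4]=[N:6]2>>CNC(=O)[C@@H]1C[CH:7]=[CH:3][N:2]=[CH:5]1.[N:6]#[N:4]`

The two reactions drawn here belong to one class: read from left to right, each is a retro-Diels-Alder loss of dinitrogen from the bridged adduct of an azine and an alkene or allene.

The single change sits on one ring carbon: the hydrogen member has a plain hydrogen there, and the methylcarbamoyl member has a methylcarbamoyl group, an amide carbonyl whose nitrogen carries one methyl. That ring carbon has no label. It belongs to the saturated two-carbon bridge and is bonded directly to C5, which puts the group next to a reacting atom and on none of them. Apart from this group, the two molecules share one bicyclic frame, with bridgehead carbons C5 and C7 joined by three bridges. One bridge is the doubly bonded nitrogen pair N4 and N6, with N4 on C5 and N6 on C7. The second is the imine, with N2 on C5, C3 on C7 and a double bond N2-C3. The third is the saturated bridge. In both reactions C7-N6 and N4-C5 break, and no bond forms between atoms that were apart. N6-N4 rises to a triple bond. In the remaining ring, N2-C3 drops to a single bond, while C7-C3 and C5-N2 each rise to a double bond. The products are dinitrogen and a six-membered ring containing N2, and in the methylcarbamoyl member this ring still carries the group.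

Either member's barrier starts from the reactant at its lowest located minimum; the numbers compared are electronic energies at B3LYP-D3(BJ)/def2-SVP; two barriers that lie 1.0 kcal/mol or less apart count as too close to call; each structure is the one optimised in the gas phase, with the solvent model added by a single-point calculation.

In the gas phase the calculation gives 7.7 kcal/mol for the hydrogen member and 8.4 kcal/mol for the methylcarbamoyl member; with 0.7 kcal/mol between the two, the barriers are too close to call.

The barriers in a conductor-like polarizable continuum model of acetonitrile are 9.7 kcal/mol for the hydrogen member and 8.5 kcal/mol for the methylcarbamoyl member: the two lie 1.2 kcal/mol apart, and the methylcarbamoyl member has the lower barrier.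

Between the gas phase and the conductor-like model of acetonitrile the two barriers move by +2.0 kcal/mol (the hydrogen member) and +0.1 kcal/mol (the methylcarbamoyl member); the gap, the methylcarbamoyl member's barrier less the hydrogen member's, goes from +0.7 kcal/mol to -1.2 kcal/mol: a move of 1.9 kcal/mol.

Taking the counted pairs of the class together, 416 pairs of 385 reactions, barriers move by 1.7 kcal/mol in the median, gaps by 0.1 kcal/mol, each taken without its sign; in eight of ten pairs the gap moves by 0.3 kcal/mol at most; of the 71 pairs with a called gap in the gas phase the order is the same in the conductor-like model of acetonitrile for 44, the other way round for none and too close to call for 27; this pair is one of those counted.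

Should a further pair of this class come up, the estimate of the gap in the conductor-like model of acetonitrile is the gap in the gas phase, to within 0.3 kcal/mol in eight cases of ten; against a gap's 0.1 kcal/mol, a barrier's own median move is 1.7 kcal/mol: twice as much or more; the 0.3 kcal/mol comes from the spread of the gaps' moves and says nothing of the error of the continuum model.

With 1.9 kcal/mol, the move of this pair's gap lies beyond the allowance of 0.3 kcal/mol; and an order that cannot be called in the gas phase is called in the conductor-like model of acetonitrile: the lower barrier is the methylcarbamoyl member's.

How often such an estimate holds was counted on some computed cases of the class; for further cases it may hold less often.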